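A: In `C[C@@H:6]([CH3:1])[N+:4](C)(C)[CH-:9]C#N>>C[CH:6]=[CH2:1].C[N:4](C)[CH2:9]C#N` the bonds in play are these: H1-C9 forms, while H1-C1 and C6-N4 break. C1-C6 rises to a double bond.

B: How are those atoms arranged at the outset?

A: N4 carries the formal positive charge and holds two methyl groups, C6 and C9. C9 carries the formal negative charge, one hydrogen and the cyano group. C6 holds a hydrogen and two methyl groups, and C1 is the carbon of one of them, with H1 among its hydrogens. So H1 has to travel from C1 to C9, while C6 and N4 lie between those two carbons in the chain of bonds.

B: And what comes out at the other end?

A: Two neutral molecules, `[CH2:1]=[CH:6]C` and `C[N:4](C)[CH2:9]C#N`. C6 keeps its own hydrogen and its other methyl group and ends up doubly bonded to C1. N4 ends with three single bonds to carbon and no formal charge, and C9 holds the former H1 beside its cyano group.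

A: As drawn, from left to right, this step is an alpha',beta elimination of a free ammonium ylide over five centres, the ylide carbon taking the beta hydrogen, giving an alkene and a tertiary amine.

B: Then three questions stay open. How high is the saddle point that carries H1 across? From which minimum does the count start? How strongly does the number depend on the method?

A: The convention comes first: unless something else is named, an energy here is an electronic energy at ωB97M-V/def2-TZVP on geometries from B3LYP-D3(BJ)/def2-SVP in the gas phase and a barrier is counted from the reactant at its lowest located minimum. For this saddle point the calculation arrives at a barrier that comes to 24.5 kcal/mol in electronic energy above the reactant at its lowest located minimum at ωB97M-V/def2-TZVP//B3LYP-D3(BJ)/def2-SVP in the gas phase.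

B: The path also has a minimum at its reactant end. What does a count from that point come to?

A: That starting point gives a barrier that comes to 24.5 kcal/mol in electronic energy above the minimum at the reactant end of the path at ωB97M-V/def2-TZVP//B3LYP-D3(BJ)/def2-SVP in the gas phase.

B: Now the methods. What do the other levels make of the same structures?

A: The barrier in electronic energy above the reactant at its lowest located minimum in the gas phase, always with the saddle point and the minima on both sides as optimised at B3LYP-D3(BJ)/def2-SVP, comes to 12.7 kcal/mol at B3LYP-D3(BJ)/def2-SVP, 24.0 kcal/mol at M06-2X/def2-TZVP, 21.8 kcal/mol at ωB97X-D/6-311+G(d,p), 20.1 kcal/mol at ωB97X-D/def2-SVP and 24.5 kcal/mol at ωB97M-V/def2-TZVP.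

B: And the shifts against the level of the geometries?

A: Going from B3LYP-D3(BJ)/def2-SVP to M06-2X/def2-TZVP//B3LYP-D3(BJ)/def2-SVP, in electronic energy in the gas phase, raises the barrier, counted from the reactant at its lowest located minimum, by 11.3 kcal/mol. Next, going from B3LYP-D3(BJ)/def2-SVP to ωB97X-D/6-311+G(d,p)//B3LYP-D3(BJ)/def2-SVP, in electronic energy in the gas phase, raises the barrier, counted from the reactant at its lowest located minimum, by 9.1 kcal/mol. And going from B3LYP-D3(BJ)/def2-SVP to ωB97X-D/def2-SVP//B3LYP-D3(BJ)/def2-SVP, in electronic energy in the gas phase, raises the barrier, counted from the reactant at its lowest located minimum, by 7.4 kcal/mol.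

B: Where does the step lead?

A: The step has a reaction energy that comes to -23.4 kcal/mol in electronic energy between the minima at the two ends of the path at B3LYP-D3(BJ)/def2-SVP in the gas phase. It also has a reaction energy that comes to -22.0 kcal/mol in electronic energy between the minima at the two ends of the path at ωB97M-V/def2-TZVP//B3LYP-D3(BJ)/def2-SVP in the gas phase.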